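Groups on the reacting atoms, straight off the drawing: `C/[N+:4]([CH2-:3])=[CH:1]/c1ccc(F)cc1.OC[C:5]#[CH:6]>>C[N:4]1[CH2:3][CH:6]=[C:5](CO)[C@H:1]1c1ccc(F)cc1`. N4 carries a methyl group and stands between two carbons: C3, a methylene end with the formal negative charge, and C1, which holds one hydrogen and the aryl ring with fluorine para to the point of attachment. N4 has the formal positive charge and is drawn double to C1. On the other partner, C5 carries the hydroxymethyl group, and C6 is the terminal alkyne carbon with its one hydrogen. Note the ends: C1 has the aryl ring and C3 only hydrogens, while C5 has the hydroxymethyl group and C6 only its hydrogen.

Reading the labels across the arrow, C1 ends up bonded to C5, and C3 to C6. So C1-C5 forms and C3-C6 forms, two new bonds. C1-N4 drops to a single bond, and C5-C6 goes from triple to double as drawn. In the product the hydroxymethyl group stays on C5, right next to C1, which keeps the aryl ring and is a stereocentre as drawn. The product ring as drawn has five members.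

The step drawn here, read from left to right, is a 1,3-dipolar cycloaddition of an azomethine ylide to an alkyne. The path runs in one stage.

Conventions for these notes: here the level is B3LYP-D3(BJ)/def2-SVP in the gas phase, energies are told in electronic energy and a barrier is measured from the complex of the two partners, save where something else is named. By bond order is meant the Wiberg bond order in the IAO basis.

Where does the transition state lie on the way from the complex to the ring? Early or late is judged here by the bond orders: on average the two forming bonds have come 20% of their way at the transition state (early under 40%, late over 60%), which makes it early; the place on the way, in per cent of the stretch, is a second measure.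

And how high is it? The calculation gives a barrier of 4.8 kcal/mol at B3LYP-D3(BJ)/def2-SVP in the gas phase, in electronic energy, above the complex of the two partners. Beside it stands a barrier of 5.8 kcal/mol at ωB97M-V/def2-TZVP//B3LYP-D3(BJ)/def2-SVP in the gas phase, in electronic energy, above the complex of the two partners.

Two labelled pairs to watch now, C1 with C5 and C3 with C6: at 25% of the stretch of the path in which the bonds change, the electronic energy at B3LYP-D3(BJ)/def2-SVP in the gas phase is 4.8 kcal/mol above the complex of the two partners, with C1-C5 at 2.60 Å (bond order 0.17), C3-C6 at 2.35 Å (0.26). 25% of the stretch of the path in which the bonds change lies before the transition state.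

C5-C6 and C1-N4 are the other two bonds to keep in mind from the drawing.

Then the same pairs again, C1 with C5 and C3 with C6: at 76% of the stretch of the path in which the bonds change, the electronic energy at B3LYP-D3(BJ)/def2-SVP in the gas phase is 34.0 kcal/mol below the complex of the two partners, with C1-C5 at 2.02 Å (bond order 0.72), C3-C6 at 1.63 Å (0.93).

The path goes on beyond the point at 76% of that stretch: the energy there is still 43.5 kcal/mol above the minimum at the product end of the path. The step as drawn carries a -77.5 kcal/mol reaction energy at B3LYP-D3(BJ)/def2-SVP in the gas phase, in electronic energy, between the minima at the two ends of the path.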